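The ring of atoms in which the bonds change can be read from the reaction as drawn: `COC/[CH:6]=[CH:1]/[CH:9]=[CH2:8].C/[CH:3]=[CH:7]/[N+](=O)[O-]>>COC[C@H:6]1[CH:1]=[CH:9][CH2:8][C@@H:7]([N+](=O)[O-])[C@@H:3]1C`. At the saddle point the reacting atoms form a ring of six atoms, C8, C9, C1, C6, C3 and C7, and the transition state is endo. As drawn, from left to right, this step is a Diels-Alder reaction.

What do the structures demand of these atoms? On the left, C6 and C1 share a double bond, C9 and C8 share another, and C3 and C7 share a third. C7 carries the nitro group, C3 a methyl group and C6 the methoxymethyl group, while C8 is a methylene end. Two bonds form: C8-C7 and C6-C3. C9-C1 rises to a double bond. C8-C9 drops to a single bond. C1-C6 drops to a single bond, and C7-C3 drops to a single bond. The product on the right holds a six-membered carbon ring.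

Where does the geometry of this step come from? The saddle point and the minima on both sides were optimised at B3LYP-D3(BJ)/def2-SVP. Every other level named from here on is a single point on those geometries.

Two questions are now open. How high is the barrier at each level? And what shift separates each of the other levels from the geometry's own?

Start with the geometry's own level, where the first energy is needed: the level is B3LYP-D3(BJ)/def2-SVP in the gas phase, the energies are given in electronic energy and a barrier is counted from the separated molecules, unless something else is named. For this step the calculation gives a 10.8 kcal/mol barrier above the separated molecules, in electronic energy at B3LYP-D3(BJ)/def2-SVP in the gas phase.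

What do the single points give? One of them yields a 23.0 kcal/mol barrier above the separated molecules, in electronic energy at B3LYP/6-31G(d)//B3LYP-D3(BJ)/def2-SVP in the gas phase. Another yields a 23.0 kcal/mol barrier above the separated molecules, in electronic energy at B3LYP/def2-SVP//B3LYP-D3(BJ)/def2-SVP in the gas phase. The third in this series gives a 15.9 kcal/mol barrier above the separated molecules, in electronic energy at B3LYP-D3(BJ)/def2-TZVP//B3LYP-D3(BJ)/def2-SVP in the gas phase.

Now the two ends of the reaction, the separate reactants and the product. The geometry's own level gives a -46.7 kcal/mol reaction energy between the separate, relaxed molecules of the two sides, in electronic energy at B3LYP-D3(BJ)/def2-SVP in the gas phase. The single points on those minima begin with a -33.5 kcal/mol reaction energy between the separate, relaxed molecules of the two sides, in electronic energy at B3LYP/6-31G(d)//B3LYP-D3(BJ)/def2-SVP in the gas phase. Next comes a -34.5 kcal/mol reaction energy between the separate, relaxed molecules of the two sides, in electronic energy at B3LYP/def2-SVP//B3LYP-D3(BJ)/def2-SVP in the gas phase. The series closes with a -36.8 kcal/mol reaction energy between the separate, relaxed molecules of the two sides, in electronic energy at B3LYP-D3(BJ)/def2-TZVP//B3LYP-D3(BJ)/def2-SVP in the gas phase.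

That leaves the second question, and the levels are taken in the same order as before, each set against the geometry's own. For the first of them, going from B3LYP-D3(BJ)/def2-SVP to B3LYP/6-31G(d)//B3LYP-D3(BJ)/def2-SVP, in electronic energy in the gas phase, raises the barrier, counted from the separated molecules, by 12.2 kcal/mol. For the next, going from B3LYP-D3(BJ)/def2-SVP to B3LYP/def2-SVP//B3LYP-D3(BJ)/def2-SVP, in electronic energy in the gas phase, raises the barrier, counted from the separated molecules, by 12.2 kcal/mol. For the third, going from B3LYP-D3(BJ)/def2-SVP to B3LYP-D3(BJ)/def2-TZVP//B3LYP-D3(BJ)/def2-SVP, in electronic energy in the gas phase, raises the barrier, counted from the separated molecules, by 5.1 kcal/mol. Outside that comparison, ωB97M-V/def2-TZVP, which benchmarks usually find more accurate, gives this step a barrier of 18.1 kcal/mol and a reaction energy of -47.3 kcal/mol on the same geometries.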